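`C[Si](C)(C)C/[CH:2]=[CH:3]/[CH2:1][O:8][C:5]#[N:7]`

The ring in which the bonds change has six atoms: N7, C5, O8, C1, C3 and C2, in that sequence around the ring, with the contact between N7 and C2 closing it at the transition state. All six atoms belong to one molecule, the reactant `C[Si](C)(C)C/[CH:2]=[CH:3]/[CH2:1][O:8][C:5]#[N:7]`. Read along its chain from the silicon end. A silicon atom carries three methyl groups and a methylene group; that methylene is attached to C2. C2 and C3 are joined by a double bond, drawn trans, and C3 is attached to the methylene carbon C1. C1 carries O8, and O8 carries C5, which is triple-bonded to the terminal nitrogen N7. The cyano group therefore hangs on oxygen. Of the six ring atoms, C2 alone carries a substituent, the trimethylsilylmethyl group; C3 has one hydrogen and C1 has two.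

The whole change is `C[Si](C)(C)C/[CH:2]=[CH:3]/[CH2:1][O:8][C:5]#[N:7]>>C[Si](C)(C)C[C@@H:2]([CH:3]=[CH2:1])[N:7]=[C:5]=[O:8]`. N7 reaches across to C2, where the new bond N7-C2 forms, and O8-C1 breaks. Along the carbon chain, C3-C2 drops to a single bond and C1-C3 rises to a double bond. In the other part of the ring, C5-O8 rises to a double bond, and N7-C5 goes from triple to double.

The product is `[CH2:1]=[CH:3][C@H:2](C[Si](C)(C)C)[N:7]=[C:5]=[O:8]`, an isomer of the reactant. Its nitrogen sits on C2, and C5 stands between N7 and O8 with a double bond on each side, which makes an isocyanate group with O8 at its end. C1 is now a terminal methylene, and with C3 it forms a vinyl group on C2. The trimethylsilylmethyl group stays on C2, its own bonds untouched. C2 now bears four different groups: hydrogen, the isocyanate nitrogen, the vinyl group and the trimethylsilylmethyl group. It is a stereocentre, drawn here as one hand.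

For this reaction's class there is a card, counted over 46 reactions that we computed ourselves; as drawn, each is a [3,3]-sigmatropic rearrangement of an allylic cyanate or thiocyanate to an isocyanate or isothiocyanate, and each has a path that joins its two ends; all of them vary in the (E) group on the end carbon of the allyl part of the cyanate. Energies are electronic energies at ωB97M-V/def2-TZVP//B3LYP-D3(BJ)/def2-SVP in the gas phase; a barrier counts from the minimum at the reactant end of the path. The card's median barrier is 18.0 kcal/mol, and eight of ten of its barriers lie between 13.1 kcal/mol and 19.0 kcal/mol. How far such an estimate carries, the members show: left out in turn and given the median of the others, they are missed by 1.6 kcal/mol on the mean; for 76% of them the estimate lies within two kcal/mol. Made without this reaction, the estimate is 18.0 kcal/mol. Computed for this reaction itself, the barrier is 15.5 kcal/mol. Against the card's middle eight tenths this barrier lies inside the span. The estimate came out 2.5 kcal/mol too high, a miss larger than the card's mean error of 1.6 kcal/mol. At the saddle point, for N7-C2 eight of ten of the card's reactions have 2.42 Å to 2.59 Å, the card estimates 2.49 Å, and the calculation gives 2.52 Å; for O8-C1 eight of ten of the card's reactions have 2.03 Å to 2.10 Å, the card estimates 2.06 Å, and the calculation gives 2.04 Å. Judged by how far the bond changes have come, the transition state is early.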